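`CC(=O)/[C:8](C)=[S+:5]/[O-:4].CC(=O)[C:3]#[CH:6]`

Can you walk me along the path on which this sulfine and this alkyne join?

Look at the ring of five atoms in which the bonds change, C8, S5, O4, C6 and C3, in the reaction as drawn: `CC(=O)/[C:8](C)=[S+:5]/[O-:4].CC(=O)[C:3]#[CH:6]>>CC(=O)[C@:8]1(C)[S:5][O:4][CH:6]=[C:3]1C(C)=O`. As drawn, from left to right, this step is a 1,3-dipolar cycloaddition of a sulfine (a thiocarbonyl oxide) to an alkyne. This sulfine has two forms, and this step starts from the one with the larger group on carbon across from the oxygen; its barrier and reaction energy count from that form alone.

Now read the atoms of that ring off the structures, one partner at a time. C8, S5 and O4 come from the sulfine. There C8 bears a methyl group and an acetyl group and is drawn double to S5, while S5 carries the formal positive charge and O4 the formal negative charge. C3 and C6 come from the alkyne. C3 bears the second acetyl group, C6 bears a hydrogen, and a triple bond joins the two. Two bonds form, C8-C3 and O4-C6: the carbon of the sulfine joins the alkyne carbon with the acetyl group, and the oxygen joins the alkyne carbon with the hydrogen. In the drawn product the ring is closed, C8-S5 is a single bond, C3-C6 is a double bond, the formal charges are gone, and C8 is a stereocentre holding the methyl group, the acetyl group, S5 and C3.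

Two things are open at this point: where the transition state lies on the path, and how high it stands. Let us walk the path from the reactant end and take them as we come to them.

Unless something else is named, barriers are counted from the complex of the two partners and given in electronic energy, in the gas phase, at B3LYP-D3(BJ)/def2-SVP. Bond orders are Wiberg bond orders in the IAO basis.

Take the two pairs of atoms that must join, C8 with C3 and O4 with C6. At 1% of the stretch of the path in which the bonds change, the electronic energy at B3LYP-D3(BJ)/def2-SVP in the gas phase is 7.7 kcal/mol above the complex of the two partners, with C8-C3 at 2.85 Å (bond order 0.03), O4-C6 at 2.32 Å (0.10).

Where does the transition state lie? The transition state is reached at 30% of the stretch of the path in which the bonds change.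

And how far have the bond changes come there? Judged by how far the bond changes have come at the transition state, 31% on average (under 40% early, over 60% late), the transition state is early; the per cent of the stretch says where it lies on the way, which is another measure.

How high is that transition state? The calculation gives a barrier of 18.0 kcal/mol above the complex of the two partners, in electronic energy at B3LYP-D3(BJ)/def2-SVP in the gas phase. Beside it stands a barrier of 27.2 kcal/mol above the complex of the two partners, in electronic energy at ωB97M-V/def2-TZVP//B3LYP-D3(BJ)/def2-SVP in the gas phase. The path runs in one stage.

Stay with the pair C8-C3 and O4-C6 on the other side of the transition state. At 75% of the stretch of the path in which the bonds change, the electronic energy at B3LYP-D3(BJ)/def2-SVP in the gas phase is 17.8 kcal/mol below the complex of the two partners, with C8-C3 at 1.85 Å (bond order 0.79), O4-C6 at 1.38 Å (1.05).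

From the point at 75% of that stretch the energy has 36.9 kcal/mol yet to fall to the minimum at the product end of the path. The step has a -54.7 kcal/mol reaction energy between the minima at the two ends of the path, in electronic energy at B3LYP-D3(BJ)/def2-SVP in the gas phase. Oxidised sulfur needs a larger basis than def2-SVP. B3LYP-D3(BJ)/def2-SVP puts this step's reaction energy too low: on the same geometries ωB97M-V/def2-TZVP gives -47.7 kcal/mol.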